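`Brc1ccc(-[c:8]2[n:7][n:5][cH:1][n:6][n:10]2)cc1.[CH:9]#[CH:11]>>Brc1ccc([C@@:8]23[N:7]=[N:5][C@@H:1]([N:6]=[N:10]2)[CH:11]=[CH:9]3)cc1`
`Brc1ccc(-[c:8]2[n:7][n:5][cH:1][n:6][n:10]2)cc1.C[C:11]#[CH:9]>>C[C:11]1=[CH:9][C@:8]2(c3ccc(Br)cc3)[N:7]=[N:5][C@H:1]1[N:6]=[N:10]2`
The two reactions drawn here belong to one class: read from left to right, each is a Diels-Alder reaction of an azine with an alkyne.

One change separates the two drawings: the hydrogen member has a hydrogen on C11 of the alkyne, and the methyl member has a methyl group there. The alkyne is ethyne in the hydrogen member and propyne in the methyl member. The azine is the same molecule in both: a six-membered ring of four nitrogens and two carbons, with a para-bromophenyl group on one ring carbon and a hydrogen on the other. Going round the ring gives C8, N7, N5, C1, N6, N10. C8 carries the bromophenyl group and C1 carries the hydrogen, with two nitrogens between them on either side.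

Two bonds form in both members: C8-C9 and C1-C11. No bond breaks as drawn. C9-C11 is drawn triple in the alkyne and double in the product. In the ring, C8-N7, C8-N10, N5-C1 and N6-C1 each drop to a single bond, and N7-N5 and N10-N6 each rise to a double bond.

The changed group stands directly on a reacting atom: C11, the alkyne carbon that bonds to C1. C9 carries a hydrogen in both members.

Each product is a bridged bicycle with C8 and C1 as bridgeheads, linked by three two-atom bridges: N7-N5, N10-N6 and C9-C11, each drawn double.

One set of geometries, from B3LYP-D3(BJ)/def2-SVP, serves both kinds of energy, and the harmonic frequencies come from there too; gaps of 1.0 kcal/mol or less are left uncalled; either member's barrier starts from the separated molecules; the level and the medium stay the same throughout: B3LYP-D3(BJ)/def2-SVP, in the gas phase; the free energies are for 298.15 K, each molecule taken as an ideal gas at 1 atm; the free energy, unlike the electronic energy, counts that two separate molecules give up free motion to reach one saddle point.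

The barriers in electronic energy are 14.4 kcal/mol for the hydrogen member and 14.7 kcal/mol for the methyl member, a gap of 0.3 kcal/mol: too close to call.

In free energy the barrier is 25.6 kcal/mol for the hydrogen member and 27.3 kcal/mol for the methyl member; between the two lies a gap of 1.7 kcal/mol, the hydrogen member being the lower.

From electronic energy to free energy the hydrogen member's barrier moves by +11.2 kcal/mol and the methyl member's by +12.6 kcal/mol: the gap (the methyl member's barrier less the hydrogen member's) goes from +0.3 kcal/mol to +1.7 kcal/mol and so moves by 1.4 kcal/mol.

Among 150 counted pairs that 119 reactions of the class form, the median size of a barrier's move is 13.5 kcal/mol, that of a gap's move 1.1 kcal/mol; 1.7 kcal/mol or less is the move of eight gaps in ten; of the 74 pairs whose gap is called in electronic energy, the order in free energy is the same in 43, the reverse in 1 and too close to call in 30; this pair is one of those counted.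

Where a further pair of the class comes in, the estimate of the gap in free energy is the gap in electronic energy, to within 1.7 kcal/mol in eight cases of ten; against a gap's 1.1 kcal/mol, a barrier's own median move is 13.5 kcal/mol: twice as much or more; these numbers are on the change of the kind of energy alone, not on how true the harmonic treatment is.

Here the gap moves by 1.4 kcal/mol, which is within the allowance of 1.7 kcal/mol; the order of the two is too close to call in electronic energy and called in free energy, with the hydrogen member the lower.

How often such an estimate holds was counted on some computed cases of the class; for further cases it may hold less often.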